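The question: how high is the barrier of the step `CC(=O)N(C)[C@]1(C)C[C@H:2]2[C:5](=O)[O:8][C@@H:7]1[CH:3]=[CH:4]2>>O=[C:5]=[O:8].CC(=O)N(C)[C@]1(C)C[CH:2]=[CH:4][CH:3]=[CH:7]1`, and what does "the barrier" mean for it?

In the reactant, C7 carries the ring oxygen O8 and stands next to a quaternary carbon. That carbon bears a methyl group and the nitrogen of an acetamide group. C2 carries the carbonyl carbon C5 and stands next to a ring methylene. C3 and C4 form the double bond that links these two bridgeheads. On the way to the products, C2-C5 and C7-O8 break. C2-C4, C3-C7 and C5-O8 rise to double bonds, and C4-C3 drops to a single bond. As drawn, from left to right, this step is a retro-Diels-Alder loss of carbon dioxide from the bicyclic adduct of a 2-pyrone and an alkene.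

The forecaster reasoned that both breaking bonds would have to stretch substantially before the new pi bonds could pay back. It expected the opening of the bicyclic skeleton to lower the barrier somewhat. The forecaster reasoned that carbon dioxide and a conjugated diene should repay the two broken sigma bonds. It expected the step to run moderately downhill in electronic energy.

What follows is electronic energy at ωB97M-V/def2-TZVP on geometries from B3LYP-D3(BJ)/def2-SVP in the gas phase wherever nothing else is named, with each barrier counted from the reactant at its lowest located minimum. The calculation finds a barrier in electronic energy above the reactant at its lowest located minimum at ωB97M-V/def2-TZVP//B3LYP-D3(BJ)/def2-SVP in the gas phase that comes to 41.7 kcal/mol. As for the height of the step, the blind forecast of 31.0 kcal/mol for the barrier in electronic energy above the reactant at its lowest located minimum at ωB97M-V/def2-TZVP//B3LYP-D3(BJ)/def2-SVP in the gas phase was 10.7 kcal/mol too low.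

The kind of energy comes next. Zero-point energy gives a barrier in electronic energy with zero-point energy above the reactant at its lowest located minimum at ωB97M-V/def2-TZVP//B3LYP-D3(BJ)/def2-SVP in the gas phase that comes to 39.1 kcal/mol. Enthalpy brings a barrier in enthalpy above the reactant at its lowest located minimum at ωB97M-V/def2-TZVP//B3LYP-D3(BJ)/def2-SVP in the gas phase that comes to 39.4 kcal/mol.

The free energy of activation is the difference in Gibbs free energy between the saddle point and the reactant, the quantity that enters the rate constant of the step.

The harmonic treatment gives a barrier in free energy (harmonic, 1 atm) above the reactant at its lowest located minimum at ωB97M-V/def2-TZVP//B3LYP-D3(BJ)/def2-SVP in the gas phase that comes to 39.4 kcal/mol. The treatment of the low modes brings a barrier in free energy (low modes after Grimme, 1 atm) above the reactant at its lowest located minimum at ωB97M-V/def2-TZVP//B3LYP-D3(BJ)/def2-SVP in the gas phase that comes to 39.0 kcal/mol. A change of standard state gives a barrier in free energy (harmonic, 1 M) above the reactant at its lowest located minimum at ωB97M-V/def2-TZVP//B3LYP-D3(BJ)/def2-SVP in the gas phase that comes to 39.4 kcal/mol. With both changes in place, the step has a barrier in free energy (low modes after Grimme, 1 M) above the reactant at its lowest located minimum at ωB97M-V/def2-TZVP//B3LYP-D3(BJ)/def2-SVP in the gas phase that comes to 39.0 kcal/mol.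

Now the same geometries at other levels: the barrier in electronic energy above the reactant at its lowest located minimum in the gas phase, always with the saddle point and the minima on both sides as optimised at B3LYP-D3(BJ)/def2-SVP, comes to 34.8 kcal/mol at B3LYP-D3(BJ)/def2-SVP, 43.8 kcal/mol at M06-2X/6-31G(d), 42.2 kcal/mol at M06-2X/def2-TZVP, 39.8 kcal/mol at ωB97X-D/def2-TZVP and 41.7 kcal/mol at ωB97M-V/def2-TZVP. Three shifts spell this out. Set against B3LYP-D3(BJ)/def2-SVP, M06-2X/6-31G(d)//B3LYP-D3(BJ)/def2-SVP raises the barrier, counted from the reactant at its lowest located minimum, by 9.0 kcal/mol, both in electronic energy in the gas phase. In the same way, set against B3LYP-D3(BJ)/def2-SVP, M06-2X/def2-TZVP//B3LYP-D3(BJ)/def2-SVP raises the barrier, counted from the reactant at its lowest located minimum, by 7.4 kcal/mol, both in electronic energy in the gas phase. Likewise, set against B3LYP-D3(BJ)/def2-SVP, ωB97X-D/def2-TZVP//B3LYP-D3(BJ)/def2-SVP raises the barrier, counted from the reactant at its lowest located minimum, by 5.0 kcal/mol, both in electronic energy in the gas phase.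

Continuum solvent comes last. Going from the gas phase to a conductor-like polarizable continuum model of acetonitrile at B3LYP-D3(BJ)/def2-SVP, in electronic energy, lowers the barrier, counted from the reactant at its lowest located minimum, by 1.9 kcal/mol, and going from the gas phase to the SMD (solvation model based on density) continuum model of acetonitrile at B3LYP-D3(BJ)/def2-SVP, in electronic energy, lowers the barrier, counted from the reactant at its lowest located minimum, by 1.4 kcal/mol. Then, going from the gas phase to a conductor-like polarizable continuum model of toluene at B3LYP-D3(BJ)/def2-SVP, in electronic energy, moves the barrier, counted from the reactant at its lowest located minimum, by 0.9 kcal/mol, which counts as about the same, and going from the gas phase to the SMD (solvation model based on density) continuum model of toluene at B3LYP-D3(BJ)/def2-SVP, in electronic energy, moves the barrier, counted from the reactant at its lowest located minimum, by 0.5 kcal/mol, which counts as about the same.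

The step has a reaction energy of -4.7 kcal/mol in electronic energy between the minima at the two ends of the path at ωB97M-V/def2-TZVP//B3LYP-D3(BJ)/def2-SVP in the gas phase. The geometry's own level gives a reaction energy of -8.6 kcal/mol in electronic energy between the minima at the two ends of the path at B3LYP-D3(BJ)/def2-SVP in the gas phase. The calculation also reports a reaction energy of -2.0 kcal/mol in electronic energy between the separate, relaxed molecules of the two sides at ωB97M-V/def2-TZVP//B3LYP-D3(BJ)/def2-SVP in the gas phase. On the energy balance, the blind forecast of -10.0 kcal/mol for the reaction energy in electronic energy between the separate, relaxed molecules of the two sides at ωB97M-V/def2-TZVP//B3LYP-D3(BJ)/def2-SVP in the gas phase was 8.0 kcal/mol too low.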